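In the step `c1ccc([C:5]#[N+:4][N-:6][C:1](c2ccco2)=[CH2:3])cc1>>c1ccc([C:5]2=[N:4][N:6]=[C:1](c3ccco3)[CH2:3]2)cc1`, what has to happen to C5-C3, N6-C1, C5-N4 and C1-C3, and how high is the barrier? The step drawn here, read from left to right, is a 1,5-electrocyclisation of an N-vinyl nitrile imine.

C5-C3 is the one bond that has to be made, and no bond has to be broken outright: N6-C1, C5-N4 and C1-C3 keep their atoms joined and change in order. The reactant `[CH2:3]=[C:1]([N-:6][N+:4]#[C:5]c1ccccc1)c1ccco1` is an open chain running C5, N4, N6, C1, C3. C5 bears a phenyl group and is triple-bonded to N4, which carries the formal positive charge. N6 is joined to N4 by a single bond, carries the formal negative charge and is singly bonded to C1. C1 bears a furan ring, attached through the ring carbon next to the furan oxygen, and is double-bonded to C3. C3 is a terminal methylene end with two hydrogens and no other substituent. C5 and C3 stand at the two ends of the chain, so joining them closes a ring of five atoms.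

In this closure C5-C3 forms, N6-C1 rises to a double bond, C1-C3 drops to a single bond and C5-N4 drops to a double bond. The product `c1ccc([C:5]2=[N:4][N:6]=[C:1](c3ccco3)[CH2:3]2)cc1` is a neutral five-membered ring with both formal charges gone, two carbon-nitrogen double bonds and a nitrogen-nitrogen single bond between them. Its methylene carbon C3 now links C1 and C5, C1 still bears the furan ring and C5 the phenyl group.

The geometries come from B3LYP-D3(BJ)/def2-SVP; the barriers, electronic energies in the gas phase, count from the reactant at its lowest located minimum. This step's barrier is 16.3 kcal/mol at B3LYP-D3(BJ)/def2-SVP and 15.2 kcal/mol at B3LYP-D3(BJ)/def2-TZVP: it moves by -1.1 kcal/mol. In its class, 52 steps computed alike, the same change comes to -1.1 kcal/mol in the median and to between -1.4 kcal/mol and -0.9 kcal/mol in eight of ten: this step lies inside that span. What to allow for on a next step of this class computed alike: 0.3 kcal/mol around the barrier at B3LYP-D3(BJ)/def2-SVP with the class's median added, as in eight of ten or more of these steps. On this step itself 16.3 kcal/mol with the median added gives 15.2 kcal/mol, 0.0 kcal/mol from the 15.2 kcal/mol at B3LYP-D3(BJ)/def2-TZVP: within that allowance; without the median added the miss is 1.1 kcal/mol; this step is itself among the 52 steps counted.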